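Student: In `C[N:2]=[C:6]=Nc1ccc(C#N)cc1.C[C:3](=[O:7])[OH:5]>>C[NH:2]/[C:6](=N/c1ccc(C#N)cc1)[O:7][C:3](C)=[O:5]`, which bonds have to be made and which have to be broken?

Tutor: N2-H5 and C6-O7 have to be made, and O5-H5 has to be broken. The step drawn here, read from left to right, is an addition of a carboxylic acid to a carbodiimide over a ring of six, giving the O-acylisourea. The left side holds two molecules. One is the carbodiimide `C[N:2]=[C:6]=Nc1ccc(C#N)cc1`, in which C6 carries two double bonds, one to N2 and one to a second nitrogen. N2 bears a methyl group. The second nitrogen bears a benzene ring, and that ring carries a cyano group para to this nitrogen. The other molecule is acetic acid `C[C:3](=[O:7])[OH:5]`. Its C3 bears a methyl group, a double bond to O7 and a single bond to O5, and O5 bears H5. The right side holds one molecule, the O-acylisourea `C[NH:2]/[C:6](=N/c1ccc(C#N)cc1)[O:7][C:3](C)=[O:5]`. H5 passes from O5 to N2, which now bears the methyl group, the former H5 and C6. N2-C6 drops to a single bond. C6 carries no hydrogen: its neighbours in the product are N2, O7 and the second nitrogen, and the double bond to that nitrogen is the one double bond at C6. On the acid's side, O7-C3 drops to a single bond and C3-O5 rises to a double bond. The oxygen that was doubly bonded in the acid is thus the one that ends up on C6, and it carries C3 with its methyl group as an acetyl group.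

The energies are electronic, in the gas phase; the geometries come from B3LYP-D3(BJ)/def2-SVP and stay the same at both levels; by reaction energy is meant the difference between the separate, relaxed molecules of the two sides. At B3LYP/def2-SVP this step's reaction energy is -17.0 kcal/mol; at B3LYP-D3(BJ)/def2-SVP it is -22.4 kcal/mol; that is a shift of -5.4 kcal/mol. For this class (71 counted steps), the same change of level shifts the reaction energy by -5.4 kcal/mol in the median, by -6.2 kcal/mol to -4.8 kcal/mol in eight of ten; this step is among those counted and lies inside that span. Given a further step of the class, the estimate of the reaction energy at B3LYP-D3(BJ)/def2-SVP is the value at B3LYP/def2-SVP less 5.4 kcal/mol, usually to within 0.8 kcal/mol, that span's farthest reach from its median; such a margin covers the move from one level to the other and says nothing of the error left at the second. Worked on this step, -17.0 kcal/mol less 5.4 kcal/mol makes -22.4 kcal/mol: the value at B3LYP-D3(BJ)/def2-SVP, to the tenth; without the median shift the two values lie 5.4 kcal/mol apart.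

How often such an estimate holds was counted on some computed cases of the class; for further cases it may hold less often.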